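`C1CCC([C:3]([O:5][CH2:9][CH:4]=[CH2:1])=[CH2:2])C1`

Let us draw the ring of atoms in which the bonds change: C2, C3, O5, C9, C4, C1. In the reactant `C1CCC([C:3]([O:5][CH2:9][CH:4]=[CH2:1])=[CH2:2])C1` these atoms make an open chain, with the cyclopentyl group on C3. C3 is double-bonded to C2 and single-bonded to O5, O5 holds the methylene C9, and C9 is attached to C4, which is double-bonded to C1. In the product `C1CCC([C:3](=[O:5])[CH2:2][CH2:1][CH:4]=[CH2:9])C1` the two chain ends are joined. So C2-C1 forms and O5-C9 breaks. C3-O5 rises to a double bond, and so does C9-C4. C2-C3 drops to a single bond, and so does C4-C1. At the saddle point the reacting atoms form a ring of six atoms, and its shape is a chair. The cyclopentyl ring only looks on.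

Now we need an energy, and with it a convention: what follows is electronic energy at B3LYP-D3(BJ)/def2-SVP in the gas phase wherever nothing else is named, with each barrier counted from the reactant at its lowest located minimum. The saddle point and both minima were optimised at B3LYP-D3(BJ)/def2-SVP; each other level is a single point on those geometries. How high is the barrier at the geometry's own level, and what do the other levels make of the same structures? What does the dispersion term do by itself?

We start at home, where the calculation finds a barrier in electronic energy above the reactant at its lowest located minimum at B3LYP-D3(BJ)/def2-SVP in the gas phase that comes to 27.5 kcal/mol. With the dispersion term left out, we get a barrier in electronic energy above the reactant at its lowest located minimum at B3LYP/def2-SVP//B3LYP-D3(BJ)/def2-SVP in the gas phase that comes to 31.3 kcal/mol. Next on the board comes a barrier in electronic energy above the reactant at its lowest located minimum at M06-2X/def2-TZVP//B3LYP-D3(BJ)/def2-SVP in the gas phase that comes to 33.0 kcal/mol. Then we write down a barrier in electronic energy above the reactant at its lowest located minimum at PBE0-D3(BJ)/def2-TZVP//B3LYP-D3(BJ)/def2-SVP in the gas phase that comes to 28.9 kcal/mol. The remaining level yields a barrier in electronic energy above the reactant at its lowest located minimum at ωB97X-D/6-311+G(d,p)//B3LYP-D3(BJ)/def2-SVP in the gas phase that comes to 31.6 kcal/mol.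

How does the product side stand against the reactant side? At the geometry's own level the computed answer is a reaction energy of -21.2 kcal/mol in electronic energy between the separate, relaxed molecules of the two sides at B3LYP-D3(BJ)/def2-SVP in the gas phase. Beside it we put a reaction energy of -19.8 kcal/mol in electronic energy between the separate, relaxed molecules of the two sides at B3LYP/def2-SVP//B3LYP-D3(BJ)/def2-SVP in the gas phase. Then there is a reaction energy of -19.3 kcal/mol in electronic energy between the separate, relaxed molecules of the two sides at M06-2X/def2-TZVP//B3LYP-D3(BJ)/def2-SVP in the gas phase. After that we have a reaction energy of -21.5 kcal/mol in electronic energy between the separate, relaxed molecules of the two sides at PBE0-D3(BJ)/def2-TZVP//B3LYP-D3(BJ)/def2-SVP in the gas phase. The list closes with a reaction energy of -23.4 kcal/mol in electronic energy between the separate, relaxed molecules of the two sides at ωB97X-D/6-311+G(d,p)//B3LYP-D3(BJ)/def2-SVP in the gas phase.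

Now the shifts, in the same order. As for dispersion, at B3LYP-D3(BJ)/def2-SVP, in electronic energy, the D3(BJ) dispersion term lowers the barrier, counted from the reactant at its lowest located minimum, by 3.9 kcal/mol. Set against B3LYP-D3(BJ)/def2-SVP, M06-2X/def2-TZVP//B3LYP-D3(BJ)/def2-SVP raises the barrier, counted from the reactant at its lowest located minimum, by 5.6 kcal/mol, both in electronic energy in the gas phase. Set against B3LYP-D3(BJ)/def2-SVP, PBE0-D3(BJ)/def2-TZVP//B3LYP-D3(BJ)/def2-SVP raises the barrier, counted from the reactant at its lowest located minimum, by 1.4 kcal/mol, both in electronic energy in the gas phase. Set against B3LYP-D3(BJ)/def2-SVP, ωB97X-D/6-311+G(d,p)//B3LYP-D3(BJ)/def2-SVP raises the barrier, counted from the reactant at its lowest located minimum, by 4.1 kcal/mol, both in electronic energy in the gas phase.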